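A: The forecaster pictured six atoms exchanging bonds around one ring. The starting material is `C=CCSC(=C)C1CCCC1`, with labels `C1CCC([C:7]([S:1][CH2:6][CH:4]=[CH2:2])=[CH2:5])C1`. S1 carries an allyl group through C6 and a vinyl group through C7, and C7 also bears a cyclopentyl ring.

B: Which bonds have to change to reach `C=CCCC(=S)C1CCCC1`?

A: C5-C2 forms and S1-C6 breaks. C7-S1 rises to a double bond, and C6-C4 rises to a double bond. C5-C7 drops to a single bond, and C4-C2 drops to a single bond. The reacting atoms make a ring of six at the transition state, in a chair.

B: What did the forecaster say about the two lengths?

A: The forecaster reasoned that sulfur makes long, weak bonds to carbon, so that the breaking bond would start long and should stretch a good deal further. For the new carbon-carbon bond it expected the usual distance of such ring-shaped couplings between two unsaturated carbons.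

B: And the place of the transition state along the way?

A: The forecaster argued that a thiocarbonyl group should be stabilised less than a carbonyl group, so that the driving force would be small. It expected both ends of the ring to stand midway in bond order, and it guessed a central transition state.

B: The barrier?

A: The forecaster thought that the cyclopentyl group would help the developing thiocarbonyl group only slightly. It reasoned that the weak bond to sulfur should make the step somewhat easier than the oxygen version would be. From those two points it guessed its barrier.

B: Then to the computed saddle point. Is it one event?

A: As far as the course goes, the path has a single stage, and the saddle point carries a single imaginary frequency of 396i cm-1.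

B: How long is the forming bond there?

A: The optimised structure has C5-C2 measuring 2.15 Å at the transition state, on its way to C5-C2 measuring 1.55 Å at the product end of the path. On that distance, the blind forecast of 2.25 Å for C5-C2 at the transition state is 0.10 Å longer than the calculated value and counts as a hit.

B: And the bond to sulfur?

A: It begins with S1-C6 measuring 1.86 Å at the reactant end of the path, and the saddle point shows S1-C6 measuring 2.36 Å at the transition state. The forecast of 2.45 Å for S1-C6 is 0.09 Å longer than the calculated value and counts as a hit.

B: Lengths of unlike bonds are hard to set side by side. What do the bond orders say?

A: A word on definitions: charges are IAO charges and bond orders are Wiberg bond orders in the IAO basis, at B3LYP-D3(BJ)/def2-SVP. The two ends of the ring show a C5-C2 bond order of 0.41 at the transition state and an S1-C6 bond order of 0.45.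

B: The four bonds that only shift their order?

A: Around the ring one finds a C7-S1 bond order of 1.36, a C6-C4 bond order of 1.45 and a C5-C7 bond order of 1.48. The remaining one has a C4-C2 bond order of 1.46.

B: How far along is that as progress?

A: In the calculation, C5-C2 stands at 41% of its change in bond order, and S1-C6 stands at 52% of its change in bond order. Averaged, the two forming and breaking bonds have made 47% of their change in bond order on average. Regarding the position of the saddle point, the blind forecast that the transition state would be central holds: the saddle point is central.

B: Does charge move onto sulfur?

A: S1 goes from a charge of 0.07 e on S1 at the reactant end of the path to a charge of -0.07 e on S1 at the transition state.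

B: Now the energies. What is the convention?

A: Throughout, energies are given in electronic energy at ωB97M-V/def2-TZVP//B3LYP-D3(BJ)/def2-SVP in the gas phase, unless something else is named, and a barrier is counted from the reactant at its lowest located minimum. The two sides of the reaction are separated by a -5.2 kcal/mol reaction energy in electronic energy between the separate, relaxed molecules of the two sides at ωB97M-V/def2-TZVP//B3LYP-D3(BJ)/def2-SVP in the gas phase.

B: How high is the climb?

A: The chair saddle point stands for a 25.0 kcal/mol barrier in electronic energy above the reactant at its lowest located minimum at ωB97M-V/def2-TZVP//B3LYP-D3(BJ)/def2-SVP in the gas phase. For this height, the blind forecast of 26.0 kcal/mol for the barrier in electronic energy above the reactant at its lowest located minimum at ωB97M-V/def2-TZVP//B3LYP-D3(BJ)/def2-SVP in the gas phase lies 1.0 kcal/mol over the calculated value and counts as a hit.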